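The question: for the step `[CH:6]#[N+:5][CH2-:1].COC(=O)O[C:7]1=[CH:3]CCCC1>>COC(=O)O[C@@:7]12CCCC[C@@H:3]1[CH2:1][N:5]=[CH:6]2`, how high is the barrier, how long are the two forming bonds at the transition state, and where on the path does that transition state stand?

On first sight of these structures the forecaster judged the three-atom component to be very reactive and high in energy. The step drawn here, read from left to right, is a 1,3-dipolar cycloaddition of a nitrile ylide to an alkene. Partner A is `[CH:6]#[N+:5][CH2-:1]`, which bears C1, N5 and C6, and partner B is `COC(=O)O[C:7]1=[CH:3]CCCC1`, which bears C3 and C7.

The drawing settles the connections. C1 is the methylene end of partner A, and C6 is the carbon at the other end, triply bonded to N5. In partner B, C7 carries the carbonate oxygen and C3 is the other end of the ring double bond. Two bonds form, C6-C7 and C1-C3, so a five-membered ring closes onto the six-membered ring, and C7 becomes a quaternary carbon.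

The forecaster reasoned that the carbonate oxygen would make C3 the electron-rich end of the alkene. It argued that the orbitals of the ylide would be concentrated on C1 and that the strongest initial interaction would join C1 to C3. The forecaster assumed that the oxygen on C7 and the ring methylene next to it would shield the approach of C6. The bond C1-C3 should therefore be clearly the shorter of the two at the transition state, and C6-C7 should be the longer. The forecaster judged the ylide highly reactive and the enol only a moderate donor, and it expected a low barrier above the complex. The transition state would then be early, with both forming bonds still long.

The geometry answers the second part of the question. The optimised structure has a C6-C7 distance of 2.37 Å at the transition state. The forecast of 2.60 Å for C6-C7 is 0.23 Å longer than the calculated value. The other forming bond appears as a C1-C3 distance of 2.47 Å. On this bond, the forecast of 2.20 Å for C1-C3 is 0.27 Å shorter than the calculated value. C6-C7 at the transition state, 2.37 Å, is shorter than C1-C3, 2.47 Å. The new ring ends up with a C6-C7 distance of 1.53 Å at the product end of the path and a C1-C3 distance of 1.54 Å.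

Energies come next. What follows is electronic energy at ωB97M-V/def2-TZVP on geometries from B3LYP-D3(BJ)/def2-SVP in the gas phase, with each barrier counted from the complex of the two partners, wherever nothing else is named. The frontier orbitals of the two partners are a useful place to begin. Partner A has the HOMO of partner A at -5.8 eV at B3LYP-D3(BJ)/def2-SVP and the LUMO of partner A at -0.5 eV at B3LYP-D3(BJ)/def2-SVP. Partner B has the HOMO of partner B at -6.6 eV at B3LYP-D3(BJ)/def2-SVP and the LUMO of partner B at 0.3 eV at B3LYP-D3(BJ)/def2-SVP. The gap from the HOMO of partner A to the LUMO of partner B at B3LYP-D3(BJ)/def2-SVP, 6.1 eV, and the gap from the HOMO of partner B to the LUMO of partner A at B3LYP-D3(BJ)/def2-SVP, 6.2 eV, are about the same.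

Reaching the saddle point costs each partner energy, and the attraction between them pays part of the bill. The electronic distortion energy of partner B at B3LYP-D3(BJ)/def2-SVP in the gas phase, 8.6 kcal/mol, is smaller than that of partner A, 13.0 kcal/mol. The 13.0 kcal/mol of electronic energy to distort partner A, the 8.6 kcal/mol of electronic energy to distort partner B and the electronic interaction energy of -14.3 kcal/mol between them add up to the barrier of 7.3 kcal/mol in electronic energy above the separated molecules at B3LYP-D3(BJ)/def2-SVP in the gas phase.

The overall step comes out with a -70.0 kcal/mol reaction energy at ωB97M-V/def2-TZVP//B3LYP-D3(BJ)/def2-SVP in the gas phase, in electronic energy, between the minima at the two ends of the path. The question itself asks for the height of the saddle point above the complex. The calculation gives a 16.1 kcal/mol barrier at ωB97M-V/def2-TZVP//B3LYP-D3(BJ)/def2-SVP in the gas phase, in electronic energy, above the complex of the two partners. The blind forecast of 6.0 kcal/mol for the barrier in electronic energy above the complex of the two partners at ωB97M-V/def2-TZVP//B3LYP-D3(BJ)/def2-SVP in the gas phase lies 10.1 kcal/mol under the calculated value.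

What remains is the position of the transition state. The path has a single stage. Bond orders are Wiberg bond orders in the IAO basis and charges are IAO charges, at B3LYP-D3(BJ)/def2-SVP. The two forming bonds stand at C6-C7 with a bond order of 0.25 at the transition state and C1-C3 with a bond order of 0.25. Beside them the saddle point has C7-C3 with a bond order of 1.59 and N5-C1 with a bond order of 1.44. At the transition state, C1-C3 and C6-C7 are about equally far along. On average the two forming bonds stand at 26% of their change in bond order at the transition state. As for the position, the blind forecast that the transition state would be early holds: the transition state is early.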